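`Clc1cccc([N:7]=[N+:4]=[N-:1])c1.C[C:2]([N+](=O)[O-])=[CH2:3]>>C[C@@:2]1([N+](=O)[O-])[N:1]=[N:4][N:7](c2cccc(Cl)c2)[CH2:3]1`

`C[N:7]=[N+:4]=[N-:1].C[C:2]([N+](=O)[O-])=[CH2:3]>>C[N:7]1[N:4]=[N:1][C@:2](C)([N+](=O)[O-])[CH2:3]1`

The pair shown is made of two reactions of a single class: from left to right as drawn, a 1,3-dipolar cycloaddition of an azide to an alkene each time.

A single group separates the two structures: the substituent on N7, a 3-chlorophenyl ring in the 3-chlorophenyl member and a methyl group in the methyl member. On the left-hand side of each reaction stand two molecules. One is an organic azide, the chain N7, N4, N1, drawn with double bonds N7-N4 and N1-N4, a formal positive charge on N4 and a formal negative charge on N1. The other is an alkene with a double bond C3-C2; C2 carries a nitro group and a methyl group of its own, and C3 is a methylene end. On the right-hand side of each reaction stands one molecule, a five-membered ring of the atoms N1, N4, N7, C3 and C2. The right-hand side has two bonds that the left-hand side lacks: N7-C3 and N1-C2. N7-N4 drops to a single bond, and C3-C2 drops to a single bond. The formal charges on N4 and N1 are gone. No pair of bonded atoms on the left-hand side is separated on the right-hand side. The changed group sits directly on N7, an atom whose bonds change: on the left-hand side at the end of the azide chain, on the right-hand side on a ring atom bonded to N4 and C3. In the 3-chlorophenyl member, a carbon of the aryl ring is bonded to N7, and the chlorine stands at the meta position of that ring; in the methyl member, the methyl carbon is bonded to N7.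

What is compared throughout is the electronic reaction energy in the gas phase; the four numbers rest on the structures optimised at B3LYP-D3(BJ)/def2-SVP; lower means further towards the negative; at 1.0 kcal/mol or less apart, two reaction energies are too close to call; either member's reaction energy is a difference between the separate, relaxed molecules of the two sides: right-hand side less left-hand side. The 3-chlorophenyl member's reaction energy at B3LYP-D3(BJ)/def2-SVP amounts to -27.1 kcal/mol, the methyl member's to -28.2 kcal/mol, so that the methyl member lies 1.1 kcal/mol lower. For the reaction energy at B3LYP-D3(BJ)/def2-TZVP the calculation returns -20.3 kcal/mol for the 3-chlorophenyl member and -21.2 kcal/mol for the methyl member; the two differ by 0.9 kcal/mol: too close to call. The methyl member's reaction energy less the 3-chlorophenyl member's equals the energy of an exchange on paper, in which the methyl member's reaction runs forwards and the 3-chlorophenyl member's backwards. From B3LYP-D3(BJ)/def2-SVP to B3LYP-D3(BJ)/def2-TZVP, +6.8 kcal/mol is the shift of the 3-chlorophenyl member's reaction energy and +7.0 kcal/mol that of the methyl member's; with its sign, the difference is -1.1 kcal/mol before and -0.9 kcal/mol after the change, 0.2 kcal/mol apart. For 490 pairs from 505 reactions of the class, by size, reaction energies shift by 6.8 kcal/mol in the median and differences change by 0.4 kcal/mol; eight in ten differences change by no more than 0.9 kcal/mol; of 350 pairs with a lower member at B3LYP-D3(BJ)/def2-SVP, that member is still the lower at B3LYP-D3(BJ)/def2-TZVP in 299, the other one in 1, and the call is too close in 50; that count includes this pair. On a further pair from this class, take the difference as it stands at B3LYP-D3(BJ)/def2-SVP and use that value at B3LYP-D3(BJ)/def2-TZVP: eight pairs out of ten stay within 0.9 kcal/mol; the lower member stays the lower in 299 of 350 pairs that can be ranked; single reaction energies are shifted at least twice as much, 6.8 kcal/mol against 0.4 kcal/mol in the median; the accuracy of either level is not what these counts test. For this pair the rule is off by 0.2 kcal/mol, a miss within the 0.9 kcal/mol that covers eight pairs in ten; the methyl member lies lower at B3LYP-D3(BJ)/def2-SVP, while at B3LYP-D3(BJ)/def2-TZVP no lower member can be named.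

How often such an estimate holds was counted on some computed cases of the class; for further cases it may hold less often.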